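`COCc1ccccc1-[c:8]1[n:3][n:4][n:5](C)[n:1]1`

A: The drawing has a five-membered ring of one carbon and four nitrogens. C8 carries a benzene ring with a methoxymethyl group on the neighbouring ring carbon, and N5 carries a methyl group.

B: And the reaction itself?

A: Drawn out, the step is `COCc1ccccc1-[c:8]1[n:3][n:4][n:5](C)[n:1]1>>COCc1ccccc1[C:8]#[N+:1][N-:5]C.[N:3]#[N:4]`.

B: The step drawn here, read from left to right, is a loss of dinitrogen from a 2,5-disubstituted tetrazole to a nitrile imine.

A: Two bonds break, C8-N3 and N5-N4. N3 and N4 leave as dinitrogen, and N1 stays bonded to C8 and N5.

B: How high is the barrier to that? And which number do we mean by "the barrier": which kind of energy, and from which level of theory?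

A: For the convention, energies are given in electronic energy at ωB97M-V/def2-TZVP//B3LYP-D3(BJ)/def2-SVP in the gas phase, unless something else is named, and a barrier is counted from the reactant at its lowest located minimum. The saddle point comes with a barrier of 51.0 kcal/mol in electronic energy above the reactant at its lowest located minimum at ωB97M-V/def2-TZVP//B3LYP-D3(BJ)/def2-SVP in the gas phase.

B: That is the bare electronic energy. What happens once vibrations enter?

A: Zero-point energy is the vibrational energy that a molecule keeps even at absolute zero. With it, the same saddle point has a barrier of 47.3 kcal/mol in electronic energy with zero-point energy above the reactant at its lowest located minimum at ωB97M-V/def2-TZVP//B3LYP-D3(BJ)/def2-SVP in the gas phase.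

B: And enthalpy?

A: That kind of energy gives a barrier of 48.0 kcal/mol in enthalpy above the reactant at its lowest located minimum at ωB97M-V/def2-TZVP//B3LYP-D3(BJ)/def2-SVP in the gas phase.

B: Free energy?

A: The harmonic treatment gives a barrier of 46.3 kcal/mol in free energy (harmonic, 1 atm) above the reactant at its lowest located minimum at ωB97M-V/def2-TZVP//B3LYP-D3(BJ)/def2-SVP in the gas phase. Its counterpart for the other standard state gives a barrier of 46.3 kcal/mol in free energy (harmonic, 1 M) above the reactant at its lowest located minimum at ωB97M-V/def2-TZVP//B3LYP-D3(BJ)/def2-SVP in the gas phase.

B: And with the low modes treated after Grimme?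

A: Then comes a barrier of 46.7 kcal/mol in free energy (low modes after Grimme, 1 atm) above the reactant at its lowest located minimum at ωB97M-V/def2-TZVP//B3LYP-D3(BJ)/def2-SVP in the gas phase. The other standard state gives a barrier of 46.7 kcal/mol in free energy (low modes after Grimme, 1 M) above the reactant at its lowest located minimum at ωB97M-V/def2-TZVP//B3LYP-D3(BJ)/def2-SVP in the gas phase.

B: Now keep the geometries and change the level. What does each one give?

A: Side by side, on the geometries optimised at B3LYP-D3(BJ)/def2-SVP, the saddle point's and those of the minima on both sides, the barrier in electronic energy above the reactant at its lowest located minimum in the gas phase comes to 43.8 kcal/mol at B3LYP-D3(BJ)/def2-SVP, 50.6 kcal/mol at ωB97X-D/6-311+G(d,p), 51.2 kcal/mol at ωB97X-D/def2-TZVP and 51.0 kcal/mol at ωB97M-V/def2-TZVP.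

B: And measured against the level of the geometries?

A: In electronic energy in the gas phase, the change from B3LYP-D3(BJ)/def2-SVP to ωB97X-D/6-311+G(d,p)//B3LYP-D3(BJ)/def2-SVP raises the barrier, counted from the reactant at its lowest located minimum, by 6.8 kcal/mol. Likewise, in electronic energy in the gas phase, the change from B3LYP-D3(BJ)/def2-SVP to ωB97X-D/def2-TZVP//B3LYP-D3(BJ)/def2-SVP raises the barrier, counted from the reactant at its lowest located minimum, by 7.4 kcal/mol.

B: Where does the step lead?

A: The path ends with a 21.0 kcal/mol reaction energy in electronic energy between the minima at the two ends of the path at B3LYP-D3(BJ)/def2-SVP in the gas phase. The step also carries a 23.8 kcal/mol reaction energy in electronic energy between the minima at the two ends of the path at ωB97M-V/def2-TZVP//B3LYP-D3(BJ)/def2-SVP in the gas phase.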